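At the reactant end of the path stands one open chain, `ON(O)[C:4](C[CH2:8][CH2:9][CH3:1])=[O:3]`. The carbonyl carbon C4 carries its oxygen O3, a nitrogen with two hydroxy groups, and a chain of four carbons. An unlabelled methylene group joins C4 to C8; then come C9 and the terminal carbon C1, one of whose hydrogens is H1. The products are `ON(O)[C:4]1([OH:3])C[CH2:8]1` and `[CH2:1]=[CH2:9]`. Reading the two sides against each other gives the list of changes. C8-C4 forms, and with the unlabelled methylene group between these two atoms a ring of three carbons closes. O3-H1 forms, so the carbonyl oxygen ends as a hydroxy group on that ring. C8-C9 breaks, which cuts the two outer carbons from the chain. C1-H1 breaks, which frees the hydrogen that O3 receives. C9-C1 rises to a double bond and leaves as ethene, while C4-O3 drops to a single bond. The reacting atoms C4, O3, H1, C1, C9 and C8 form a ring of six atoms at the transition state.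

Several things are open. How high is the barrier of such a fragmentation? Where on the path does the transition state lie? Do the two carbon-carbon changes and the hydrogen transfer advance alike, or is one pair further on when the top is reached?

Two conventions come in at this place. For the energies, barriers are counted from the minimum at the reactant end of the path; unless something else is named they are given in electronic energy, in the gas phase, at B3LYP-D3(BJ)/def2-SVP. For the bonds, by bond order is meant the Wiberg bond order in the IAO basis.

The place to look at near the start of the stretch is the pair of carbon-carbon distances around C8, beside the distance from H1 to the oxygen. According to the calculation, 24% into the stretch of the path in which the bonds change, the electronic energy at B3LYP-D3(BJ)/def2-SVP in the gas phase stands at 63.3 kcal/mol above the minimum at the reactant end of the path; C8-C4 is 2.09 Å long (bond order 0.14), O3-H1 is 1.79 Å long (0.05), C8-C9 is 2.04 Å long (0.85), C1-H1 is 1.09 Å long (0.89).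

Next comes the question of the top. The calculation finds that the transition state lies at 66% of the stretch of the path in which the bonds change, and judged by how far the bond changes have come, the transition state is central. The climb comes out as a barrier of 92.4 kcal/mol in electronic energy above the minimum at the reactant end of the path at B3LYP-D3(BJ)/def2-SVP in the gas phase. The single-point calculation on the same geometry gives a barrier of 95.1 kcal/mol in electronic energy above the minimum at the reactant end of the path at ωB97M-V/def2-TZVP//B3LYP-D3(BJ)/def2-SVP in the gas phase. As to the shape of the profile, the path has a single stage.

How do the four bonds compare at the top? For the new ring bond, the calculation gives that C8-C4 is further along than O3-H1 at the transition state, and C8-C4 is further along than C1-H1 at the transition state. For the chain bond, at the transition state, C8-C9 is further along than O3-H1, and at the transition state, C8-C9 is further along than C1-H1. For the two bonds of the migrating hydrogen, at the transition state, C1-H1 and O3-H1 are about equally far along.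

The midpoints of the individual changes can be placed on the same scale. Among the carbon-carbon bonds, C8-C9 is half changed at 57% of the stretch of the path in which the bonds change, and C8-C4 is half changed at 60% of that stretch. Among the bonds to hydrogen, C1-H1 is half changed at 68% of that stretch, and O3-H1 is half changed at 69% of that stretch.

What remains to look at is the product end of the stretch: the three-membered ring, the hydroxy group on C4, and the gap between C8 and the departing ethene. There the calculation gives that 100% into the stretch of the path in which the bonds change, the electronic energy at B3LYP-D3(BJ)/def2-SVP in the gas phase stands at 67.7 kcal/mol above the minimum at the reactant end of the path; C8-C4 is 1.55 Å long (bond order 0.91), O3-H1 is 0.98 Å long (0.77), C8-C9 is 2.52 Å long (0.04), C1-H1 is 1.79 Å long (0.08).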